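`CC[CH:6]=[N+:9]=[N-:5].FC(F)[C:7]#[CH:2]>>CC[C@H:6]1[N:9]=[N:5][CH:2]=[C:7]1C(F)F`

`CC[CH:6]=[N+:9]=[N-:5].c1coc([C:7]#[CH:2])n1>>CC[C@@H:6]1[N:9]=[N:5][CH:2]=[C:7]1c1ncco1`

Taken from left to right as drawn, the one reaction is a 1,3-dipolar cycloaddition of a diazo compound to an alkyne and so is the other.

Both reactions begin from the same diazo compound on the left-hand side: an ethyl group and a hydrogen on C6, and the chain C6, N9, N5, with a formal positive charge on N9 and a formal negative charge on N5. The other molecule on the left-hand side of each member is an alkyne whose triple bond joins C7 to C2, with a hydrogen on C2. The right-hand side of each reaction is one molecule, a ring of five atoms running C6, N9, N5, C2, C7, with no formal charges. Two bonds form in both members, C6-C7 and N5-C2. No bond between two atoms is lost outright: C6-N9 drops to a single bond, and C7-C2 drops to a double bond. The one group that is changed sits on C7: a difluoromethyl group in the difluoromethyl member, and an oxazol-2-yl ring, attached through its carbon between oxygen and nitrogen, in the oxazol-2-yl member. On the left-hand side that group stands on the alkyne carbon C7. On the right-hand side the group is bonded to the same atom, now a ring atom, which carries the new bond C6-C7 and the double bond to C2.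

The four numbers rest on the structures optimised at B3LYP-D3(BJ)/def2-SVP; a difference of 1.0 kcal/mol or less is too close to call; above that, the lower reaction energy is the more negative or less positive one; neither the kind of energy nor the medium changes: each number is an electronic reaction energy in the gas phase; for both members the reaction energy is taken between the separate, relaxed molecules of the two sides, right-hand side less left-hand side.

At B3LYP-D3(BJ)/def2-SVP the difluoromethyl member shows a reaction energy of -62.2 kcal/mol, the oxazol-2-yl member one of -63.3 kcal/mol, so that the oxazol-2-yl member lies 1.1 kcal/mol lower.

The reaction energies at B3LYP-D3(BJ)/def2-TZVP are -55.5 kcal/mol (the difluoromethyl member) and -57.6 kcal/mol (the oxazol-2-yl member): a difference of 2.1 kcal/mol, and the oxazol-2-yl member lies lower.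

The oxazol-2-yl member's reaction energy less the difluoromethyl member's equals the energy of an exchange on paper, in which the oxazol-2-yl member's reaction runs forwards and the difluoromethyl member's backwards.

The shifts from B3LYP-D3(BJ)/def2-SVP to B3LYP-D3(BJ)/def2-TZVP are +6.7 kcal/mol (the difluoromethyl member) and +5.7 kcal/mol (the oxazol-2-yl member); with its sign, the difference is -1.1 kcal/mol before and -2.1 kcal/mol after the change, 1.0 kcal/mol apart.

For 329 pairs from 315 reactions of the class, this change of level shifts a reaction energy by 5.2 kcal/mol and the difference within a pair by 0.6 kcal/mol, median sizes; in eight pairs out of ten the difference changes by at most 1.2 kcal/mol; of 261 pairs with a lower member at B3LYP-D3(BJ)/def2-SVP, that member is still the lower at B3LYP-D3(BJ)/def2-TZVP in 228, the other one in 3, and the call is too close in 30; that count includes this pair.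

On a further pair from this class, the difference at B3LYP-D3(BJ)/def2-TZVP can be put equal to the one at B3LYP-D3(BJ)/def2-SVP, a rule that is off by 1.2 kcal/mol or less eight times out of ten; of the 261 ranked pairs the ranking survives in 228; one reaction energy alone shifts by 5.2 kcal/mol in the median, at least double the 0.6 kcal/mol of a difference; the accuracy of either level is not what these counts test.

Held against that rule, this pair's difference changes by 1.0 kcal/mol, within the rule's 1.2 kcal/mol; at B3LYP-D3(BJ)/def2-SVP as at B3LYP-D3(BJ)/def2-TZVP, the lower reaction energy belongs to the oxazol-2-yl member.

How often such an estimate holds was counted on some computed cases of the class; for further cases it may hold less often.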